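What could the forecaster see, and what not? It had the drawn structures, the list of bonds that change, and the method; it had no length, no bond order and no energy. The reaction is `C[O:8][CH:5](C)[CH:7](N)[C:6]#N>>C/[CH:5]=[CH:7]/N.C[O:8][C:6]#N`. In the reactant `C[O:8][CH:5](C)[CH:7](N)[C:6]#N` the methoxy oxygen O8 is bonded to C5, which also bears a methyl group, and C7 bears an amino group and the cyano carbon C6. In the products, `C/[CH:5]=[CH:7]/N` and `C[O:8][C:6]#N`, the cyano group sits on the oxygen. Between these pictures O8-C6 forms, C7-C6 breaks and C5-O8 breaks, and C5-C7 rises to a double bond. The four reacting atoms C5, O8, C6 and C7 make up a ring of four at the saddle point.

What has to be known to name a barrier from that alone? The forecaster reasoned that a four-membered arrangement of this kind should be costly, because the orbitals of the two breaking bonds and of the forming one could not all overlap well at once. It reasoned further that the cyano carbon should be a poor target for a neutral ether oxygen. The forecaster thought that nothing from outside would assist. The neighbouring groups were expected to give only partial help: the methyl group on C5 should steady positive character there, and the amino group on C7 should be of mixed effect. From all this the forecaster concluded that the climb should be high.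

What has to be known to place the transition state? The forecaster assumed that the two sides would differ little in energy, so that the transition state should be central. On the lengths, it expected C7-C6 to be stretched well beyond a single bond. It expected O8-C6 to be partly made and the shorter of the two, since the oxygen would be attacking a compact cyano carbon.

Whose numbers can test this, and of what kind are they?

The RGD1 data set gives the saddle point and the energies: electronic energies at B3LYP-D3/TZVP in the gas phase, each side as the set optimised it, each molecule on its own. Ours, on the set's geometries, are the bond orders (Wiberg, IAO basis) and the IAO charges, at B3LYP-D3(BJ)/def2-SVP. The set assigned the saddle point to this reaction with a trained classifier, and it reports no path followed from it at a DFT level.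

How does the ring of four look at the saddle point? The calculation gives 1.50 Å for O8-C6 and 1.61 Å for C7-C6 and 1.98 Å for C5-O8 at the transition state. How strong are these contacts? The calculation finds O8-C6 with a bond order of 0.74, C7-C6 with a bond order of 0.77 and C5-O8 with a bond order of 0.39. For the carbon-carbon bond of the coming alkene it gives C5-C7 with a bond order of 1.12. Of the two breaking bonds, the bond order of C5-O8 at the transition state, 0.39, is smaller than that of C7-C6, 0.77.

How far has each bond come, counted as a share of its own change? O8-C6 stands at 63% of its change in bond order at the transition state, and C5-O8 stands at 60% of its change in bond order. C7-C6 stands at 25% of its change in bond order. On the two bonds at the oxygen: O8-C6 and C5-O8 are about equally far along at the transition state. On the two breaking bonds: at the transition state, C5-O8 is further along than C7-C6. Over all three, on average the three forming and breaking bonds stand at 49% of their change in bond order at the transition state, and the calculation gives a synchronicity of 0.75 at the transition state.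

Where does the charge sit in the ring? The calculation puts -0.34 e on O8 at the transition state and 0.22 e on C6. On the two carbons of the coming alkene it puts 0.08 e on C5 and -0.06 e on C7.

How high is the saddle point? The calculation gives a barrier of 70.6 kcal/mol above the reactant. How do the two sides compare? The calculation gives a 26.0 kcal/mol reaction energy. At this level, with the products taken separately, the two sides differ more in energy than the forecaster assumed. And the way back? It has a reverse barrier above the separate products that comes to 44.6 kcal/mol.

Now the verdicts, item by item. On the forming bond: the blind forecast of 1.85 Å for O8-C6 at the transition state was 0.35 Å too long. On the breaking carbon-carbon bond: the forecast of 2.05 Å for C7-C6 was 0.44 Å too long. On the position of the saddle point: the blind forecast that the transition state would be central holds: the transition state is central. On the height: the blind forecast of 52.0 kcal/mol for the barrier was 18.6 kcal/mol too low.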